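`[CH2:7]=[S+:3][O-:4].C/[CH:6]=[CH:5]\c1cccnc1>>C[C@H:6]1[O:4][S:3][CH2:7][C@H:5]1c1cccnc1`

`[CH2:7]=[S+:3][O-:4].C/[CH:6]=[CH:5]\C(F)(F)F>>C[C@H:6]1[O:4][S:3][CH2:7][C@H:5]1C(F)(F)F`

The two reactions drawn here belong to one class: read from left to right, each is a 1,3-dipolar cycloaddition of a sulfine (a thiocarbonyl oxide) to an alkene.

The one change between the two structures is the group on C5: a pyridine ring, attached through the carbon meta to its nitrogen, in the 3-pyridyl member, and a carbon bearing three fluorines in the trifluoromethyl member. Everything else in the drawings is the same. Both members start from one sulfine, a methylene carbon C7 double-bonded to sulfur S3, with S3 carrying the formal positive charge and bonded to O4, which carries the formal negative charge. The alkene partner has its double bond between C5 and C6. C6 carries a methyl group and a hydrogen, C5 the changed group and a hydrogen, and the methyl group and the changed group are drawn on the same side of the double bond. In both members two new bonds form: C7-C5 and O4-C6. As drawn, no bond breaks outright; C7-S3 drops to a single bond, and so does C5-C6. The changed group sits directly on a reacting atom, the carbon that takes the new bond to C7. Each product is a saturated five-membered ring running O4, S3, C7, C5, C6, with no formal charges, the methyl group on C6 and the changed group on C5.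

For either member a barrier is the height above the separated molecules; the barriers are given in electronic energy, all of them at B3LYP-D3(BJ)/def2-SVP; the energies in both media rest on the geometries optimised in the gas phase; two barriers that lie 1.0 kcal/mol or less apart count as too close to call.

The barriers in the gas phase are 8.9 kcal/mol for the 3-pyridyl member and 6.5 kcal/mol for the trifluoromethyl member; the trifluoromethyl member's is the lower by 2.4 kcal/mol.

The 3-pyridyl member comes to a barrier of 10.7 kcal/mol in a conductor-like polarizable continuum model of acetonitrile, the trifluoromethyl member to one of 8.9 kcal/mol: the two lie 1.8 kcal/mol apart, and the trifluoromethyl member has the lower barrier.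

Between the gas phase and the conductor-like model of acetonitrile the two barriers move by +1.8 kcal/mol (the 3-pyridyl member) and +2.4 kcal/mol (the trifluoromethyl member); the gap between the two, counted as the trifluoromethyl member's barrier less the 3-pyridyl member's, changes from -2.4 kcal/mol to -1.8 kcal/mol, by 0.6 kcal/mol.

Across 436 counted pairs of 356 reactions in this class, a gap moves by 0.7 kcal/mol in the median where a barrier moves by 2.2 kcal/mol (sizes alone), and by 1.1 kcal/mol or less in eight pairs of ten; among the 297 pairs with a called gap in the gas phase the order is the same in the conductor-like model of acetonitrile for 252, the other way round for none and too close to call for 45; this pair is one of those counted.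

If a further pair of this class is in question, what the gap is in the gas phase serves as the estimate in the conductor-like model of acetonitrile, and eight of ten stay within 1.1 kcal/mol of that; a single barrier is another matter: its median move, 2.2 kcal/mol, is at least twice the gap's, 0.7 kcal/mol; none of these numbers says how accurate the continuum model is.

The gap of this pair moves by 0.6 kcal/mol, which lies within the 1.1 kcal/mol that covers eight cases of ten; the trifluoromethyl member has the lower barrier in the gas phase and in the conductor-like model of acetonitrile alike: the order holds.

How often such an estimate holds was counted on some computed cases of the class; for further cases it may hold less often.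

Oxidised sulfur needs a larger basis than def2-SVP. The gas-phase barriers are better taken from ωB97M-V/def2-TZVP, which on the same geometries gives 19.9 kcal/mol for the 3-pyridyl member and 17.8 kcal/mol for the trifluoromethyl member.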